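`COC[C:10]1=[C:8](C)[O:5][C:9](=[O:6])[C:1]1=[O:7]`

Look at O5-C9 and C9-C1 in `COC[C:10]1=[C:8](C)[O:5][C:9](=[O:6])[C:1]1=[O:7]>>COC[C:10]([C:8](C)=[O:5])=[C:1]=[O:7].[C-:9]#[O+:6]`: which bonds have to be made, and which broken?

The step drawn here, read from left to right, is a loss of carbon monoxide from a furan-2,3-dione to an alpha-oxoketene.

You can answer from the drawing: O5-C9 and C9-C1 are the two that break, and no pair of atoms that stands unbonded on the left is bonded on the right.

What is on the left? One molecule, `COC[C:10]1=[C:8](C)[O:5][C:9](=[O:6])[C:1]1=[O:7]`, a five-membered ring with one oxygen and two neighbouring carbonyl groups. O5 is the ring oxygen, C9 is the carbonyl carbon bearing O6, C1 is the carbonyl carbon bearing O7, and a double bond joins C10 to C8. C8 carries a methyl group, and C10 carries a methoxymethyl group.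

And on the right? You have two molecules: the alpha-oxoketene `COCC(=C=O)C(C)=O` and carbon monoxide `[C-]#[O+]`.

What happens to the bonds that survive? In carbon monoxide, C9-O6 rises to a triple bond, drawn with a formal negative charge on C9 and a formal positive charge on O6. In the alpha-oxoketene, C1-C10 rises to a double bond, and C1 now carries two double bonds, to C10 and to O7. C10-C8 drops to a single bond. O5-C8 rises to a double bond, giving a ketone carbonyl group at C8.

Both reaction energies are taken between the separate, relaxed molecules of the two sides, the reactant side's energy being taken off the product side's; the class is one in which one molecule becomes two; the level is B3LYP-D3(BJ)/def2-SVP in the gas phase, for geometries and harmonic frequencies too.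

The correction of this step is -4.2 kcal/mol: its reaction energy is 22.4 kcal/mol in electronic energy and 18.2 kcal/mol with zero-point energy.

Every vibration keeps some energy even at absolute zero, its zero-point energy; where one molecule splits, some of its vibrations turn into translation and rotation of the two parts, which takes from the product side's zero-point energy.

Taking every class together, over 8,144 computed steps in which one molecule becomes two, none larger than 24 non-hydrogen atoms, the middle one of the corrections is -3.8 kcal/mol; four in five stay between -5.0 kcal/mol and -2.4 kcal/mol; without a class to go by, the estimate is the electronic reaction energy less 3.8 kcal/mol, give or take 1.4 kcal/mol.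

Among 350 counted steps of this class the median correction is -4.3 kcal/mol; -4.5 kcal/mol to -3.9 kcal/mol holds four in five; this step lies inside that range.

To estimate the reaction energy with zero-point energy of a further step of this class, take 4.3 kcal/mol off its electronic reaction energy and allow 0.4 kcal/mol, as far as that range reaches from the median; it is the correction's spread that the margin measures: how accurate the reaction energy is at this level is another matter.

The coarser rule, worked on this step, gives 18.6 kcal/mol where the calculation has 18.2 kcal/mol: 0.4 kcal/mol apart, inside the coarser rule's margin of 1.4 kcal/mol.

The class's rule on this step: 22.4 kcal/mol less 4.3 kcal/mol gives 18.1 kcal/mol, 0.1 kcal/mol from the computed 18.2 kcal/mol, inside the class's margin of 0.4 kcal/mol; of the two the class's rule lands nearer. B3LYP-D3(BJ)/def2-SVP puts this step's electronic reaction energy too high: on the same geometries ωB97M-V/def2-TZVP gives +15.1 kcal/mol.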